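What can be read off the drawing before any number is asked for? The reactant `C[C@H:8]1OC[C@H:4]1[OH:9]` is a ring of four atoms, one of them an ether oxygen. C8 bears a methyl group and sits next to that ring oxygen. C4 is its neighbour in the ring and bears the hydroxyl group, O9 with H9. The product `C[CH2:8]OC[CH:4]=[O:9]` is an open chain. Between the two drawings C8-C4 breaks, O9-H9 breaks and C8-H9 forms, and C4-O9 rises to a double bond. At the transition state the reacting atoms form a ring of four atoms.

What would one make of this from the structures alone? The forecaster reasoned that a hydrogen shift within so small a ring of reacting atoms should be poorly aligned and costly. It thought that the small ether ring would weaken the ring bond to be cut, and that the methyl group and the incipient carbonyl group would steady its two ends. The forecaster judged that these aids should take something off the cost. It expected the carbon-carbon bond to be the easiest to disturb and to be stretched a good deal, while the hydrogen would still sit between oxygen and carbon with its new bond only partly made.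

The saddle point and the energies at ωB97X-D3/def2-TZVP are those of the data set of Grambow, Pattanaik and Green: electronic energies in the gas phase, each side as the set optimised it. The set checked that the motion of the imaginary mode fits the bonds that change and reports no path followed down from the saddle point. Bond orders (Wiberg, IAO basis) and IAO charges are ours, at B3LYP-D3(BJ)/def2-SVP on the set's geometries, as is any energy named at that level.

How long are the three bonds at the saddle point? The optimised structure has 1.45 Å for C8-H9 and 1.34 Å for O9-H9 and 1.88 Å for C8-C4 at the transition state. For a scale, the calculation has C8-C4 at 1.55 Å in the reactant and O9-H9 at 0.96 Å. On the ring bond: the blind forecast of 2.05 Å for C8-C4 at the transition state was 0.17 Å too long. The forecast of 1.45 Å for C8-H9 was exactly right, which counts as a hit.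

Lengths of different bonds are hard to set side by side, and the next thing to know is each bond's share of its change. By the bond orders, O9-H9 has made 74% of its change in bond order, and C8-C4 has made 52% of its change in bond order. As to the carbon-carbon bond against the new bond to hydrogen: the forecast that C8-C4 would be further along than C8-H9 at the transition state holds: C8-C4 is further along than C8-H9 at the transition state; by the shares of their change, 52% for C8-C4 and 23% for C8-H9. Where does that place the saddle point as a whole? Over the set, the three forming and breaking bonds have made 49% of their change in bond order on average, and the saddle point is central.

How high is the climb? The computed energies show a barrier of 81.8 kcal/mol above the reactant. For that height, the blind forecast of 60.0 kcal/mol for the barrier was 21.8 kcal/mol too low. How do the two sides compare? The ring opening comes with a -7.2 kcal/mol reaction energy. The way back faces a reverse barrier above the product that comes to 89.0 kcal/mol.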